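`C[C:3](C)=[N:1][CH2:4][N:2](N)[CH3:6]`

Three bonds carry this step. C3-H6 forms, while C6-H6 breaks and C4-N2 breaks. The reactant `C[C:3](C)=[N:1][CH2:4][N:2](N)[CH3:6]` gives the two products `C[CH:3](C)[N:1]=[CH2:4]` and `N[N:2]=[CH2:6]`.

What sits around these atoms? C3 is the imine carbon: it bears two methyl groups and is double-bonded to N1. N1 is joined to the methylene C4, and C4 to N2. N2 also bears an amino group and the methyl carbon C6, which holds H6.

What else has to change in the drawing? C3-N1 drops to a single bond. C4-N1 rises to a double bond, and C6-N2 rises to a double bond. The hydrogen stands on C6 in the reactant and on C3 in the product, and the molecule is cut in two at C4-N2.

Which atoms form the ring at the saddle point? They are C3, N1, C4, N2, C6 and H6, a ring of six atoms.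

Bond orders (Wiberg, IAO basis) and IAO charges are ours, at B3LYP-D3(BJ)/def2-SVP on the geometries of the RGD1 data set. The saddle point and the energies are that set's own: electronic energies at B3LYP-D3/TZVP in the gas phase, each side as the set optimised it, each molecule on its own. The set assigned the saddle point to this reaction with a trained classifier, and it reports no path followed from it at a DFT level.

How long are the three forming and breaking bonds? The optimised saddle point has C3-H6 at 1.50 Å and C6-H6 at 1.27 Å and C4-N2 at 2.20 Å at the transition state.

To which carbon is the hydrogen bound the tighter? The bond orders give a C3-H6 bond order of 0.33 and a C6-H6 bond order of 0.58. On the two shares: C3-H6 stands at 36% of its change in bond order, and C6-H6 stands at 39% of its change in bond order. C6-H6 and C3-H6 are about equally far along at the transition state.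

How does the cut between carbon and nitrogen compare with the hydrogen transfer? For this bond the calculation finds a C4-N2 bond order of 0.37 at the transition state, and C4-N2 stands at 63% of its change in bond order. C4-N2 is further along than C6-H6 at the transition state.

What of the three bonds that only change their order? At the same geometry the ring shows a C4-N1 bond order of 1.55 at the transition state, a C6-N2 bond order of 1.34 and a C3-N1 bond order of 1.33.

Does the saddle point look like the reactant or like the products? Over the bonds that form and break, on average the three forming and breaking bonds stand at 46% of their change in bond order at the transition state, and this is a central transition state.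

How high is the barrier? The computed energies give a barrier above the reactant that comes to 51.8 kcal/mol.

How do the two sides compare? The step has a reaction energy that comes to 14.2 kcal/mol.

And the way back? The two products meet a reverse barrier above the separate products that comes to 37.6 kcal/mol.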